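On seeing `O=[C:1]1[O:5][C@H:9]2C[C@@H:2]12`, the forecaster thought of a four-membered lactone ring that splits across two bonds. What do the drawn structures fix? C1-C2 breaks and O5-C9 breaks, carbon dioxide leaves as `O=C=O`, and the three-membered ring stays behind as `C1=CC1`. The four reacting atoms form a ring of four at the transition state.

What had to be guessed was how long each breaking bond would be at the saddle point. The forecaster reasoned that the carbon-oxygen bond would be the weaker and more polarized of the two. It expected this bond to be stretched further than the carbon-carbon bond at the transition state. The forecaster argued that the carbon of the departing fragment would hold on to C2 until the oxygen had pulled away.

Where on the path would the saddle point lie? The forecaster held that a cyclopropane carbon should resist positive charge. It reasoned that this reluctance would keep the two breakings coupled, and that the transition state would therefore be central.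

How high would the climb be? The forecaster expected a value usual for fragmentations of this kind. It thought that the loaded bicycle might reduce it, while the unwilling C9 and the costly product should raise it again.

Now the geometry. The path starts from C1-C2 measuring 1.51 Å at the reactant end of the path and O5-C9 measuring 1.45 Å. At the saddle point the calculation gives C1-C2 at 1.83 Å and O5-C9 at 2.16 Å at the transition state, with a single imaginary frequency of 864i cm-1.

How far has each bond changed? One convention is needed here: bond orders are Wiberg bond orders in the IAO basis and charges are IAO charges, at B3LYP-D3(BJ)/def2-SVP. The calculation gives a C1-C2 bond order of 0.49 at the transition state and an O5-C9 bond order of 0.21. Counted as progress, C1-C2 stands at 49% of its change in bond order, and O5-C9 stands at 77% of its change in bond order. For the pair, the two breaking bonds have made 63% of their change in bond order on average.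

Does charge build up on C9? The calculation gives C9 with a charge of 0.09 e at the reactant end of the path and then C9 with a charge of 0.09 e at the transition state. For the oxygen it gives O5 with a charge of -0.38 e at the reactant end of the path and O5 with a charge of -0.49 e at the transition state.

The energy comes next, and it needs its convention: the level is ωB97M-V/def2-TZVP//B3LYP-D3(BJ)/def2-SVP in the gas phase and the energies are given in electronic energy, unless something else is named; a barrier is counted from the minimum at the reactant end of the path. The calculation gives a barrier of 54.7 kcal/mol in electronic energy above the minimum at the reactant end of the path at ωB97M-V/def2-TZVP//B3LYP-D3(BJ)/def2-SVP in the gas phase. Across the whole step it gives a reaction energy of 5.2 kcal/mol in electronic energy between the minima at the two ends of the path at ωB97M-V/def2-TZVP//B3LYP-D3(BJ)/def2-SVP in the gas phase.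

The guesses can now be taken one at a time. On the carbon-carbon length: the blind forecast of 1.85 Å for C1-C2 at the transition state came out 0.02 Å too long, which counts as a hit. On the carbon-oxygen length: the forecast of 2.05 Å for O5-C9 came out 0.11 Å too short, which counts as a hit. On the place of the saddle point: the blind forecast that the transition state would be central does not hold: the transition state is late. On the height of the climb: the blind forecast of 38.0 kcal/mol for the barrier in electronic energy above the minimum at the reactant end of the path at ωB97M-V/def2-TZVP//B3LYP-D3(BJ)/def2-SVP in the gas phase came out 16.7 kcal/mol too low.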